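Which bonds have to be made and broken in `C[C:8]#[N+:2][S-:1].CC[C:6](C=O)=[CH2:5]>>CC[C@:6]1(C=O)[S:1][N:2]=[C:8](C)[CH2:5]1`? Two bonds form, C8-C5 and S1-C6. No bond breaks as drawn. C8-N2 is drawn triple in the reactant and double in the product, and C5-C6 drops to a single bond.

What does the nitrile sulfide `C[C:8]#[N+:2][S-:1]` bring to the step? It offers a chain of three atoms. C8 carries a methyl group and is triply bonded to N2, and N2 is singly bonded to S1. As drawn, N2 bears the formal plus charge and S1 the formal minus charge, so the two ends of the chain are C8 and S1.

What does the unsaturated aldehyde `[CH2:5]=[C:6](C=O)CC` bring? Its double bond is C5-C6. C5 is a methylene end with two hydrogens. C6 carries an ethyl group and the aldehyde group, so it has no hydrogen of its own.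

Which end meets which? The labels settle that: C8 joins the methylene carbon C5, and S1 joins the substituted carbon C6. Both new bonds belong to the same step, and each end of the chain finds one end of the double bond.

What stands at the end? The product `CC[C@@:6]1(C=O)[CH2:5][C:8](C)=[N:2][S:1]1` has a five-membered ring, which runs S1, N2, C8, C5, C6 and back to S1. S1 stays bonded to N2, C8 keeps its methyl group, and C5 is now a ring methylene between C8 and C6. C6 bears sulfur, the ring methylene, the ethyl group and the aldehyde group, four different groups, and it is drawn with one configuration. The product carries no formal charges.

How high is the barrier on the way to this ring?

No structure was relaxed in a solvent: each number there rests on single points at the gas-phase geometries and is set against the gas phase; energies are electronic, at B3LYP-D3(BJ)/def2-SVP, the barrier counted from the complex of the two partners; 0.5 kcal/mol or less counts as about the same. The calculation finds a barrier of 9.2 kcal/mol in the gas phase. In acetonitrile the conductor-like model lowers the barrier by 0.8 kcal/mol and SMD lowers it by 0.8 kcal/mol. In toluene the conductor-like model lowers the barrier by 0.4 kcal/mol and SMD lowers it by 0.3 kcal/mol: both count as about the same as in the gas phase. In the conductor-like model the barrier comes out about the same in acetonitrile and in toluene: 0.4 kcal/mol apart.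

The charges are IAO charges. The labelled atoms are S1, N2 and C8 of the nitrile sulfide and C5 and C6 of the aldehyde; at them C8-C5 and S1-C6 form, C8-N2 goes from triple to double, and C5-C6 drops to a single bond. Signs aside, the labelled atoms bear about as much charge at the transition state as at the reactant end of the path. In every 100 steps computed alike whose labelled atoms bear about as much charge, signs aside, at the transition state, acetonitrile in the conductor-like model lowers the barrier in 48, raises it in 17 and leaves it about the same in 35: this step belongs to the 48 with the lower barrier; in SMD acetonitrile lowers this step's barrier.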